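`Cl[C:8]1=[CH:4][CH:5]=[CH:2]CC1.CN(C)C(=O)[C:1]#[CH:3]`

Which bonds change when C8-C1 and C2-C3 are made in `Cl[C:8]1=[CH:4][CH:5]=[CH:2]CC1.CN(C)C(=O)[C:1]#[CH:3]>>CN(C)C(=O)[C:1]1=[CH:3][C@@H:2]2CC[C@@:8]1(Cl)[CH:4]=[CH:5]2`? As drawn, from left to right, this step is a Diels-Alder reaction with an alkyne as the dienophile. Turning an acyl group about its bond to the alkyne carbon can give more than one saddle point, and only one of them is given here, so its barrier is not shown to be the lowest; a check of eight reactions of amide, aldehyde, trifluoromethyl ketone and diester alkynes (b3lyp-d3bj with def2-svp, up to five starts each) found two to four, the two lowest about the same in height on six, close on two. The diene `Cl[C:8]1=[CH:4][CH:5]=[CH:2]CC1` is a six-membered ring: the double bonds C8-C4 and C5-C2 are linked by the single bond C4-C5, and two methylene carbons complete the ring between C2 and C8. Chlorine sits on C8, and C2 bears hydrogen. The dienophile `[CH:3]#[C:1]C(=O)N(C)C` holds the triple bond C1-C3; C1 bears the dimethylamide group through its carbonyl carbon, and C3 bears hydrogen. C8-C1 and C2-C3 are the two bonds that form. C8-C4 and C5-C2 each drop to a single bond, C4-C5 rises to a double bond, and C1-C3 drops to a double bond. At the saddle point the reacting atoms form a ring of six atoms. The product `CN(C)C(=O)[C:1]1=[CH:3][C@H:2]2[CH:5]=[CH:4][C@:8]1(Cl)CC2` is bicyclic, with C8 and C2 as bridgeheads joined by three two-carbon bridges: the double bond C4-C5, the double bond C1-C3, and the two methylene carbons. Chlorine now stands on a bridgehead, and the dimethylamide group on the bridge carbon bonded to it. Both barriers count from the separated molecules, at B3LYP-D3(BJ)/def2-SVP, with geometries and harmonic frequencies of that level, as ideal gases at 298.15 K and 1 atm each; in this class two molecules meet at the saddle point. From electronic to Gibbs free energy a barrier adds three changes: zero-point energy, thermal enthalpy, and entropy times minus the temperature. In free energy the barrier of this step reads 23.9 kcal/mol, in electronic energy 9.2 kcal/mol: they differ by the correction, +14.7 kcal/mol. +14.1 kcal/mol is the entropy term by itself: where two molecules moved and turned freely, one unit does so at the saddle point, and the rest has become vibration. +13.5 kcal/mol is the median correction over 377 of the class's steps, and +11.9 kcal/mol to +15.3 kcal/mol holds four in five of them; the step told here lies inside that range. Once 13.5 kcal/mol was added, the electronic barrier came within the margin, 1.8 kcal/mol, of the barrier in free energy in at least four of five counted steps; estimate a further step likewise. Here: 22.7 kcal/mol by the sum, 23.9 kcal/mol by the calculation: 1.2 kcal/mol apart, inside the margin. B3LYP-D3(BJ)/def2-SVP puts this step's electronic barrier too low: on the same geometries ωB97M-V/def2-TZVP gives 17.6 kcal/mol.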